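Methyl, aryl, carbonyl and fluoro groups flank the moving bond in the molecules treated here, and the account starts from those neighbours. OrbMol v2 (a neural network potential) produced both energies and geometries. In `c1cccc[c:8]1-[c:7]1cc(-c2ccc3occc3c2OC)[n:6][n:5]1-[c:4]1[cH:2]ccc[c:1]1C`, case A, the moving part is N5-C4, the bond from a five-membered ring with adjacent nitrogens N5 and N6 to a six-membered carbon ring. The carbon bonded to N6 carries a fused unit of benzene and furan, and a methoxy group sits on that unit. In each the step is the passage of two joined aromatic rings through a common plane. Next to the axis of case A, C7 bears an aryl ring, N6 is bare, C1 bears a methyl group and C2 bears a hydrogen. The aryl ring on C7 is a plain phenyl ring, joined through C8. Going through the plane brings C7 of case A past C2 and N6 past C1, and C7-C8 of case A turns as well on the way. The twist of one ring against the other of case A is about 60° in the first minimum, 1° in the transition state and about 60° in the second minimum; on the edge where C7 of case A faces C2, the closest contact at the transition state is C8···H2 at 2.21 Å.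

In `[c:13]1(-[c:12]2ccncc2)c2c([nH][c:17]([c:16]1-[c:11]1[c:9](ccc[cH:10]1)[CH3:14])=[O:15])cccc2`, case B, the moving part C11-C16 links a six-membered carbon ring to a six-membered lactam ring fused to benzene, and the ring nitrogen beside C17 bears a hydrogen. Around C11-C16 of case B, C9 bears a methyl group, C10 bears a hydrogen, C13 bears an aryl ring and C17 bears a carbonyl oxygen. The aryl ring on C13 is a pyridine ring, attached through C12 at the position opposite its nitrogen. At the transition state C9 of case B faces C17 and C10 faces C13, and C13-C12 of case B turns as well on the way. The twist about C11-C16 of case B is about 70° in the first minimum, 8° at the saddle and about 70° in the second minimum. H14 belongs to the methyl group on C9, and O15 sits on C17. Where C9 of case B passes C17, the nearest approach is H14···O15 at 2.27 Å.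

In `[cH:19]1cnc[c:21](F)[c:22]1-[c:20]1[c:25](n(n2c(nn(CC)c2=O)[c:18]1-[c:24]1ccc(cc1)Cl)Cc1c(C)nc(cc1)C(F)(F)F)=O`, case C, the moving part C20-C22 links a pyridine ring to a six-membered ring with adjacent nitrogens, fused to a five-membered ring that carries an ethyl group on nitrogen and a carbonyl group. A methylene bridge on the nitrogen beside C25 leads to a further pyridine ring bearing methyl and trifluoromethyl groups. Around C20-C22 of case C, C18 bears an aryl ring, C25 bears a carbonyl oxygen, C21 bears a fluorine and C19 bears a hydrogen. The aryl ring on C18 is a chlorophenyl ring, joined through C24. Going through the plane brings C18 of case C past C19 and C25 past C21, and a turn about C18-C24 of case C comes with the motion. At the saddle point the twist of one ring against the other of case C comes to 11°; it is about 65° in the first minimum and about 60° in the second minimum. At the saddle point, where C18 of case C meets C19, C24···H19 is down to 2.29 Å. The potential was built to copy ωB97M-V with def2-TZVPD.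

With the motions laid out, how do the barriers rank across the series? Energies are gas-phase electronic energy, measured from the first minimum. The profiles give a 9.4 kcal/mol barrier for case A and an 18.6 kcal/mol barrier for case C. The remaining profile gives a climb of 26.1 kcal/mol to the saddle point for case B. Each barrier comes from one starting conformer only. The end minus the start of case A comes to 0.0 kcal/mol, and the two count as level. Each molecule has one computed transition state here, and more may exist. End minus start of case B is 0.0 kcal/mol, too little to call one the lower. The barriers rise in the order case A, case C, case B. End minus start of case C is 0.0 kcal/mol, too little to call one the lower. These molecules differ in more than the groups beside the axis.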